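Which bonds change between the labelled atoms in the step `C/[N:8]=[C:1](\C)[O:4][c:6]1cccc(F)c1>>C[N:8]([C:1](C)=[O:4])[c:6]1cccc(F)c1`, and how high is its barrier?

On the left, a methyl group sits on N8 and another on C1, and these two atoms are joined by a double bond. C1 also carries O4, which links it to C6 of a benzene ring. That ring bears a fluorine atom meta to C6, on the carbon two ring bonds away from it, and hydrogen on its other four carbons.

The step drawn here, read from left to right, is a Chapman rearrangement.

The molecule on the left, `C/[N:8]=[C:1](\C)[O:4][c:6]1cccc(F)c1`, is an aryl imidate: besides its methyl group, C1 is bound to one nitrogen and one oxygen. The molecule on the right, `C[C:1](=[O:4])[N:8](C)[c:6]1cccc(F)c1`, is an isomer of it, so no atom enters or leaves. Four bonds change, all among the atoms C1, O4, C6 and N8. The C6-O4 bond breaks and the C6-N8 bond forms. The ring carbon C6 thus trades its oxygen partner for a nitrogen partner. The O4-C1 bond rises to a double bond, and the C1-N8 bond drops to a single bond. No hydrogen atom changes its place, and no bond of the ring or of a methyl group stands among those that change. The product is a tertiary amide: N8 now bears three carbon groups, namely its methyl group, the ring through C6, and C1, while C1 carries its methyl group and is the carbonyl carbon, with O4 as the carbonyl oxygen.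

Counted from the reactant at its lowest located minimum: electronic energies, gas phase, geometries from B3LYP-D3(BJ)/def2-SVP throughout.

This step's barrier is 41.9 kcal/mol at M06-2X/def2-TZVP and 38.7 kcal/mol at ωB97M-V/def2-TZVP: it moves by -3.2 kcal/mol.

The 117 steps of its class computed alike show -3.1 kcal/mol in the median for that change, eight of ten between -3.9 kcal/mol and -2.7 kcal/mol: this step lies inside that span.

What to allow for on a next step of this class computed alike: 0.8 kcal/mol around the barrier at M06-2X/def2-TZVP with the class's median added, as in eight of ten or more of these steps.

On this step itself 41.9 kcal/mol with the median added gives 38.8 kcal/mol, 0.1 kcal/mol from the 38.7 kcal/mol at ωB97M-V/def2-TZVP: within that allowance; taken as it is, the barrier at M06-2X/def2-TZVP misses that at ωB97M-V/def2-TZVP by 3.2 kcal/mol; this step is one of the 117 steps counted.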